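`C=[C:7]([C:6](=O)O)/[C:2](N)=[CH:4]/N`

Four atoms carry the whole event: C7, C6, C4 and C2, and at the saddle point these reacting atoms form a ring of four. What has to be known about them? Start with the drawn structures. The reactant is `C=[C:7]([C:6](=O)O)/[C:2](N)=[CH:4]/N`. In it C7 bears the carboxylic acid carbon C6 and a terminal methylene group, and it is joined to C2, which bears an amino group. C2 is doubly bonded to C4, and C4 bears the second amino group and one hydrogen. The product is `C=[C:7]=[C:2](N)[CH:4](N)[C:6](=O)O`. There the acid group stands on C4. So C6-C7 breaks and C6-C4 forms, and the acid group moves from one end of the three-carbon chain to the other. In the same step C2-C4 drops to a single bond and C2-C7 rises to a double bond, which leaves C7 with two double bonds, one to the methylene carbon and one to C2.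

That much can be read from the drawing. How high is the saddle point through which the acid carbon passes? A barrier means something only once its conventions are fixed: the level is B3LYP-D3(BJ)/def2-SVP in the gas phase and the energies are given in electronic energy, unless something else is named; a barrier is counted from the minimum at the reactant end of the path. The saddle point and the minima on both sides of it were optimised at that level, and every other level is a single point on those structures.

Then the question splits. What does each level make of the climb? The survey goes as follows: keeping the structures of the saddle point and of the minima on both sides as B3LYP-D3(BJ)/def2-SVP gave them, the barrier in electronic energy above the minimum at the reactant end of the path in the gas phase is 64.1 kcal/mol at B3LYP-D3(BJ)/def2-SVP, 64.2 kcal/mol at B3LYP/def2-SVP, 63.6 kcal/mol at M06-2X/def2-TZVP and 60.8 kcal/mol at ωB97M-V/def2-TZVP.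

What share of this belongs to the dispersion term alone? Here at B3LYP-D3(BJ)/def2-SVP, in electronic energy, the D3(BJ) dispersion term moves the barrier, counted from the minimum at the reactant end of the path, by 0.1 kcal/mol, which counts as about the same.

What comes of changing to another level with the triple-zeta basis? For one of them, set against B3LYP-D3(BJ)/def2-SVP, M06-2X/def2-TZVP//B3LYP-D3(BJ)/def2-SVP moves the barrier, counted from the minimum at the reactant end of the path, by 0.5 kcal/mol, which counts as about the same, both in electronic energy in the gas phase. For the other, set against B3LYP-D3(BJ)/def2-SVP, ωB97M-V/def2-TZVP//B3LYP-D3(BJ)/def2-SVP lowers the barrier, counted from the minimum at the reactant end of the path, by 3.3 kcal/mol, both in electronic energy in the gas phase.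

And where does the product end of the path lie? The geometry's own level yields an 18.6 kcal/mol reaction energy in electronic energy between the minima at the two ends of the path at B3LYP-D3(BJ)/def2-SVP in the gas phase. Leaving the dispersion term out, one finds an 18.3 kcal/mol reaction energy in electronic energy between the minima at the two ends of the path at B3LYP/def2-SVP//B3LYP-D3(BJ)/def2-SVP in the gas phase. The next single points return a 16.0 kcal/mol reaction energy in electronic energy between the minima at the two ends of the path at M06-2X/def2-TZVP//B3LYP-D3(BJ)/def2-SVP in the gas phase. The remaining level comes to a 15.1 kcal/mol reaction energy in electronic energy between the minima at the two ends of the path at ωB97M-V/def2-TZVP//B3LYP-D3(BJ)/def2-SVP in the gas phase.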